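`C[O:9][CH2:7][NH:6][NH:3]C`

Four bonds have to change in this step. C7-N3 forms and N6-O9 forms, while C7-O9 breaks and N6-N3 breaks. The reacting atoms close a ring of four atoms at the transition state. Written out, the hydrogen member is `C[O:9][CH2:7][NH:6][NH:3]C>>C[O:9][NH:6][CH2:7][NH:3]C` and the amino member is `C[O:9][CH2:7][NH:6][N:3](C)N>>C[O:9][NH:6][CH2:7][N:3](C)N`.

What is changed? Only the group on N3: a hydrogen atom in one member, an amino group in the other. N3 is itself a reacting atom. It takes up the new bond to C7 and gives up its bond to N6.

What has to be known? How high is each barrier? How does the bond between the two nitrogen atoms look at each saddle point? What charge sits on N3? Where does the step end?

An energy needs its convention: unless something else is named, an energy here is an electronic energy at ωB97M-V/def2-TZVP on geometries from B3LYP-D3(BJ)/def2-SVP in the gas phase, and a barrier is counted from the minimum at the reactant end of the path. With that settled, going from the hydrogen member to the amino member raises the barrier in electronic energy above the minimum at the reactant end of the path at ωB97M-V/def2-TZVP//B3LYP-D3(BJ)/def2-SVP in the gas phase by 3.4 kcal/mol, from 89.1 kcal/mol to 92.5 kcal/mol.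

Now the transition states. A word on bonds and charges needs a definition as well: charges are IAO charges and bond orders are Wiberg bond orders in the IAO basis, at B3LYP-D3(BJ)/def2-SVP. The varied group stands on N3, and the bond asked about here is the one that N3 gives up. In the optimised structures, N6-N3 at the transition state of the hydrogen member, 1.71 Å, is shorter than N3-N6 at the transition state of the amino member, 1.75 Å. How far has it come against the other breaking bond? For one member, at the transition state of the hydrogen member, C7-O9 is further along than N6-N3. For the other, C7-O9 is further along than N3-N6 at the transition state of the amino member.

Next comes the bond that N3 takes up. In the hydrogen member, C7-N3 is further along than N6-N3 at the transition state of the hydrogen member, and at the transition state of the hydrogen member, N6-O9 is less advanced than C7-N3. In the amino member, C7-O9 is further along than C7-N3 at the transition state of the amino member, and at the transition state of the amino member, N6-O9 is less advanced than C7-N3.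

That leaves N6-O9, the forming bond that does not touch N3. The hydrogen member shows N6-O9 measuring 2.17 Å at the transition state of the hydrogen member. The amino member shows N6-O9 measuring 2.14 Å at the transition state of the amino member, and at the transition state of the amino member, N6-O9 is less advanced than N3-N6.

What charge does N3 carry? By the computed charges, the charge on N3 at the transition state of the hydrogen member, -0.24 e, is more negative than that at the transition state of the amino member, -0.03 e. Oxygen can be asked the same thing: the calculation finds -0.63 e on O9 at the transition state of the hydrogen member, and beside it -0.61 e on O9 at the transition state of the amino member.

Which quantities stay alike? Here the two members are about the same in the C7-N3 distance, the C7-O9 distance, the charge on C7 and the charge on N6, all at the transition state. As for the place of the saddle point on the path, the transition state is central in both members.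

Where does the step end? At the product side, the reaction energy in electronic energy between the minima at the two ends of the path at ωB97M-V/def2-TZVP//B3LYP-D3(BJ)/def2-SVP in the gas phase for the amino member, 15.2 kcal/mol, is higher than that for the hydrogen member, 11.1 kcal/mol.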